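`CC(=O)[CH:9]=[N+:7]=[N-:2].CCO[C:4]1=[CH:6]CCC1`

What is the barrier of this step, and what does its number depend on? On C9 of the diazo compound sits an acetyl group, next to a hydrogen and N7, with N2 at the end of the chain; on C4 of the five-membered ring sits an ethoxy group, and its double-bond partner C6 carries one hydrogen. The step as drawn is `CC(=O)[CH:9]=[N+:7]=[N-:2].CCO[C:4]1=[CH:6]CCC1>>CCO[C@:4]12CCC[C@H:6]1[N:2]=[N:7][C@@H:9]2C(C)=O`. As drawn, from left to right, this step is a 1,3-dipolar cycloaddition of a diazo compound to an alkene. The new bonds C9-C4 and N2-C6 form, and a second five-membered ring closes through C9, N7, N2, C6 and C4. C9-N7 and C4-C6 each drop to a single bond.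

From the structures one would expect the acetyl group to pull electron density out of the dipole and the ethoxy group to push it toward C6. The forecaster reasoned that pairing N2 with C6 and C9 with C4 would therefore be the electronically matched sense of addition. The forecaster expected a barrier lower than for an unpolarized alkene, raised again by the substitution at C4 and by the loss of enol-ether conjugation. The forecaster judged that two new sigma bonds in the new ring would outweigh the carbon-carbon pi bond and the weak cumulated bonding of the dipole, and that the reaction should be strongly downhill.

For the answer, energies are given in electronic energy at ωB97M-V/def2-TZVP//B3LYP-D3(BJ)/def2-SVP in the gas phase and a barrier is counted from the separated molecules, unless something else is named. The calculation gives a barrier of 22.7 kcal/mol at ωB97M-V/def2-TZVP//B3LYP-D3(BJ)/def2-SVP in the gas phase, in electronic energy, above the separated molecules. On the height of this saddle point, the blind forecast of 17.0 kcal/mol for the barrier in electronic energy above the separated molecules at ωB97M-V/def2-TZVP//B3LYP-D3(BJ)/def2-SVP in the gas phase proved 5.7 kcal/mol too low.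

The same saddle point can be quoted in other kinds of energy. Zero-point energy brings a barrier of 24.2 kcal/mol at ωB97M-V/def2-TZVP//B3LYP-D3(BJ)/def2-SVP in the gas phase, in electronic energy with zero-point energy, above the separated molecules. The enthalpy comes out as a barrier of 23.4 kcal/mol at ωB97M-V/def2-TZVP//B3LYP-D3(BJ)/def2-SVP in the gas phase, in enthalpy, above the separated molecules. Free energy then yields a barrier of 38.7 kcal/mol at ωB97M-V/def2-TZVP//B3LYP-D3(BJ)/def2-SVP in the gas phase, in free energy (harmonic, 1 atm), above the separated molecules.

The treatment of low modes after Grimme gives each vibration an entropy between that of a harmonic oscillator and that of a free rotor, closer to the rotor the softer the vibration, while zero-point energy and enthalpy stay harmonic. This treatment leads to a barrier of 38.8 kcal/mol at ωB97M-V/def2-TZVP//B3LYP-D3(BJ)/def2-SVP in the gas phase, in free energy (low modes after Grimme, 1 atm), above the separated molecules. A change of standard state brings a barrier of 36.8 kcal/mol at ωB97M-V/def2-TZVP//B3LYP-D3(BJ)/def2-SVP in the gas phase, in free energy (harmonic, 1 M), above the separated molecules. With the low modes after Grimme, the same change brings a barrier of 36.9 kcal/mol at ωB97M-V/def2-TZVP//B3LYP-D3(BJ)/def2-SVP in the gas phase, in free energy (low modes after Grimme, 1 M), above the separated molecules.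

The count can also start from the complex that the two molecules form. From that minimum the calculation finds a barrier of 30.5 kcal/mol at ωB97M-V/def2-TZVP//B3LYP-D3(BJ)/def2-SVP in the gas phase, in electronic energy, above the complex of the two partners. In free energy, with low modes after Grimme, the same complex gives a barrier of 32.6 kcal/mol at ωB97M-V/def2-TZVP//B3LYP-D3(BJ)/def2-SVP in the gas phase, in free energy (low modes after Grimme, 1 atm), above the complex of the two partners.

Last comes the place where the step leads. The path ends with a -17.5 kcal/mol reaction energy at ωB97M-V/def2-TZVP//B3LYP-D3(BJ)/def2-SVP in the gas phase, in electronic energy, between the minima at the two ends of the path. The geometry method alone gives a -9.2 kcal/mol reaction energy at B3LYP-D3(BJ)/def2-SVP in the gas phase, in electronic energy, between the minima at the two ends of the path. The free molecules show a -27.5 kcal/mol reaction energy at ωB97M-V/def2-TZVP//B3LYP-D3(BJ)/def2-SVP in the gas phase, in electronic energy, between the separate, relaxed molecules of the two sides. The blind forecast of -33.0 kcal/mol for the reaction energy in electronic energy between the separate, relaxed molecules of the two sides at ωB97M-V/def2-TZVP//B3LYP-D3(BJ)/def2-SVP in the gas phase proved 5.5 kcal/mol too low.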